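A forecaster handed `C[C@@]1(COc2ccc(OC(F)(F)F)cc2)Cn2c([S@:3]([CH2:7][CH:4]=[CH2:1])=[O:8])cnc2O1>>c1cc(ccc1OC(F)(F)F)OC[C@]1(Oc2ncc([S:3][O:8][CH2:1][CH:4]=[CH2:7])n2C1)C` would look at the allyl group on sulfur and at the sulfinyl oxygen beside it. Read left to right, the step is a [2,3]-sigmatropic shift of an allyl sulfoxide.

In the reactant S3 carries O8, the methylene carbon C7 and a carbon of the imidazole ring, and C1-C4 is the drawn double bond. In the product O8 sits between S3 and C1. So C1-O8 forms and C7-S3 breaks, while S3-O8 becomes a single bond, C4-C7 becomes double and C1-C4 drops to a single bond.

The forecaster pictured one concerted cyclic transition state in which O8 attacks C1 as C7-S3 breaks. It judged the saturated part of the fused ring system and the aryloxymethyl side chain too remote from the reacting atoms to matter much. It expected the imidazole carbon on sulfur to take up some electron density, and that should steady the transition state a little. The forecaster assumed that the unsubstituted allyl ends would bring neither hindrance nor extra stabilisation. The forecaster reasoned from simple allyl aryl sulfoxides, and it judged the sulfoxide to be the more stable partner. It expected this barrier to sit close to theirs. It reasoned that losing the polar sulfoxide dipole would cost nothing extra in the gas phase.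

For the bonds, the forecaster reasoned that an uphill step should give a somewhat product-like transition state in the breaking bond. It expected a clear stretch in C7-S3. It thought the compact oxygen and the cyclic geometry should pull C1-O8 inside a van der Waals contact, and it expected that bond to stay long of its final length.

Now the calculation. The energies and structures stem from OrbMol v2 (a neural network potential). The measure is gas-phase electronic energy, from the starting minimum.

For this sulfoxide the calculation puts a barrier of 23.1 kcal/mol on the step. The blind guess of 22.0 kcal/mol for the barrier proved 1.1 kcal/mol too low. The energy balance of the step comes out as a reaction energy of -8.5 kcal/mol, from one end of the path to the other. The guess of an uphill step, with the sulfoxide as the more stable partner, did not hold at this level. The path was traced from a single starting conformer.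

On to the bonds themselves. The Wiberg bond orders stem from GFN2-xTB. The sulfur-oxygen link shows a bond order of 1.60 for S3-O8 at the saddle. The allyl carbons show a bond order of 1.50 for C4-C7 beside a bond order of 1.44 for C1-C4.

The carbon-sulfur bond carries a bond order of 0.35 for C7-S3. Its length appears as C7-S3 at 1.83 Å at the reactant end, against C7-S3 at 2.44 Å at the saddle point. The forecast of 2.35 Å for C7-S3 lay 0.09 Å too short.

The carbon-oxygen bond carries a bond order of 0.35 for C1-O8. In the optimised structures its length appears as C1-O8 at 2.01 Å in the transition structure, against C1-O8 at 1.42 Å in the path's last minimum. The blind forecast of 2.10 Å for C1-O8 in the transition state turned out 0.09 Å too long. The potential approximates ωB97M-V/def2-TZVPD. The energy of the saddle point was lowered by three tenths of a kcal/mol, a correction fitted to DFT on like steps. The gas-phase reaction energy does not settle the direction: in solution an allylic sulfoxide is usually more stable than its sulfenate, though less so with an electron-poor ring on sulfur.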